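In `[CH2:7]=[S+:2][O-:1].c1cncc(C[C:6]#[CH:9])c1>>c1cncc(C[C:6]2=[CH:9][O:1][S:2][CH2:7]2)c1` two new bonds have to be made, C7-C6 and O1-C9. C7-S2 drops to a single bond, and C6-C9 drops to a double bond. On one partner, C7 is the methylene end of the chain C7, S2, O1. On the other, C6 is the alkyne carbon that bears the methylene link to the pyridine ring, and C9 is the terminal alkyne carbon with its hydrogen. C7 is joined to C6 and O1 to C9, so a five-membered ring of C6, C9, O1, S2 and C7 closes. The step drawn here, read from left to right, is a 1,3-dipolar cycloaddition of a sulfine (a thiocarbonyl oxide) to an alkyne.

The saddle point, where the reacting atoms form a ring of five atoms, and the minima on both sides were optimised at B3LYP-D3(BJ)/def2-SVP. Every other level named below is a single point on those optimised structures. Two questions are open. How high is the barrier at the geometry's own level? And how far does that number differ from level to level?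

Energies are given in electronic energy at B3LYP-D3(BJ)/def2-SVP in the gas phase and a barrier is counted from the separated molecules, unless something else is named. The calculation gives a 12.0 kcal/mol barrier at B3LYP-D3(BJ)/def2-SVP in the gas phase, in electronic energy, above the separated molecules. For the step as a whole, it has a -66.1 kcal/mol reaction energy at B3LYP-D3(BJ)/def2-SVP in the gas phase, in electronic energy, between the separate, relaxed molecules of the two sides.

Begin with a change of basis set, to B3LYP-D3(BJ)/6-31G(d). This single point yields an 11.6 kcal/mol barrier at B3LYP-D3(BJ)/6-31G(d)//B3LYP-D3(BJ)/def2-SVP in the gas phase, in electronic energy, above the separated molecules. The two sides of the step are separated by a -65.8 kcal/mol reaction energy at B3LYP-D3(BJ)/6-31G(d)//B3LYP-D3(BJ)/def2-SVP in the gas phase, in electronic energy, between the separate, relaxed molecules of the two sides. From B3LYP-D3(BJ)/def2-SVP to B3LYP-D3(BJ)/6-31G(d)//B3LYP-D3(BJ)/def2-SVP the barrier, counted from the separated molecules, moves by 0.4 kcal/mol: the two values count as about the same; both barriers are in electronic energy in the gas phase.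

Next comes B3LYP/def2-SVP, which shares its basis set with the geometry's own level. The saddle point now stands at a 19.6 kcal/mol barrier at B3LYP/def2-SVP//B3LYP-D3(BJ)/def2-SVP in the gas phase, in electronic energy, above the separated molecules. For the two sides, the calculation has a -59.9 kcal/mol reaction energy at B3LYP/def2-SVP//B3LYP-D3(BJ)/def2-SVP in the gas phase, in electronic energy, between the separate, relaxed molecules of the two sides. From B3LYP-D3(BJ)/def2-SVP to B3LYP/def2-SVP//B3LYP-D3(BJ)/def2-SVP the barrier, counted from the separated molecules, rises by 7.6 kcal/mol; both barriers are in electronic energy in the gas phase.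

Two levels remain, and they share a functional while differing in basis set. One assigns the step a 16.9 kcal/mol barrier at M06-2X/6-311+G(d,p)//B3LYP-D3(BJ)/def2-SVP in the gas phase, in electronic energy, above the separated molecules. Its value for the two sides is a -63.3 kcal/mol reaction energy at M06-2X/6-311+G(d,p)//B3LYP-D3(BJ)/def2-SVP in the gas phase, in electronic energy, between the separate, relaxed molecules of the two sides. From B3LYP-D3(BJ)/def2-SVP to M06-2X/6-311+G(d,p)//B3LYP-D3(BJ)/def2-SVP the barrier, counted from the separated molecules, rises by 4.9 kcal/mol; both barriers are in electronic energy in the gas phase. The other assigns the step a 22.8 kcal/mol barrier at M06-2X/def2-TZVP//B3LYP-D3(BJ)/def2-SVP in the gas phase, in electronic energy, above the separated molecules. For the two sides, this single point returns a -52.5 kcal/mol reaction energy at M06-2X/def2-TZVP//B3LYP-D3(BJ)/def2-SVP in the gas phase, in electronic energy, between the separate, relaxed molecules of the two sides. From B3LYP-D3(BJ)/def2-SVP to M06-2X/def2-TZVP//B3LYP-D3(BJ)/def2-SVP the barrier, counted from the separated molecules, rises by 10.8 kcal/mol; both barriers are in electronic energy in the gas phase.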